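Begin with what the two paths share: the same ring and the same list of bonds to change. Take the labelled reactant `CC(C)[C:2]1=[CH:1][C@@H:8](C)[O:6][C:9](=O)[CH2:7]1`. It is a cyclic ester with a six-membered ring. Walk round that ring and you meet C2, C1, C8, O6, C9, C7, and then C2 again. An isopropyl group stands on C2, a methyl group stands on C8, and C9 carries the carbonyl oxygen.

What has to happen here? Two bonds break, C7-C9 and C8-O6. C9 leaves with its two oxygens as carbon dioxide. What remains of the ring opens out into a diene. In that diene, C7-C2 rises to a double bond and C1-C8 rises to a double bond, while C2-C1 drops to a single bond. In the departing carbon dioxide, O6-C9 rises to a double bond.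

So where is the fork? You find it in the geometry of the new double bond at C8. The reactants `CC(C)C1=C[C@@H](C)OC(=O)C1` and `CC(C)C1=C[C@H](C)OC(=O)C1` differ only in the configuration drawn at that carbon: they are mirror images, and either enantiomer can take either path. Now look at the far side of each arrow. The Z-alkene path is `CC(C)[C:2]1=[CH:1][C@@H:8](C)[O:6][C:9](=O)[CH2:7]1>>CC(C)[C:2](/[CH:1]=[CH:8]\C)=[CH2:7].O=[C:9]=[O:6]`, and it ends in the diene `C=C(/C=C\C)C(C)C`. The E-alkene path is `CC(C)[C:2]1=[CH:1][C@H:8](C)[O:6][C:9](=O)[CH2:7]1>>CC(C)[C:2](/[CH:1]=[CH:8]/C)=[CH2:7].O=[C:9]=[O:6]`, and it ends in the diene `C=C(/C=C/C)C(C)C`. The bonds are the same, and the name of the new double bond is what separates the two.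

Before we follow them, a word on terms: the charges are IAO charges and the bond orders are of Wiberg's kind, in the IAO basis, at B3LYP-D3(BJ)/def2-SVP.

You have two breaking bonds on each path, so ask which of them has moved further. On the Z-alkene path, what do you find at the saddle point? C8-O6 is further along than C7-C9 at the Z-alkene transition state. Now put the same question to the other path. In the calculation, at the E-alkene transition state, C7-C9 is less advanced than C8-O6.

How high is each barrier? We need a convention for the energies: the level is ωB97M-V/def2-TZVP//B3LYP-D3(BJ)/def2-SVP in the gas phase and the energies are given in electronic energy, unless something else is named; a barrier is counted from the reactant at its lowest located minimum. Set the two paths side by side, and the calculation tells you that going from the Z-alkene path to the E-alkene path lowers the barrier in electronic energy above the reactant at its lowest located minimum at ωB97M-V/def2-TZVP//B3LYP-D3(BJ)/def2-SVP in the gas phase by 8.5 kcal/mol, from 47.2 kcal/mol to 38.7 kcal/mol. And the verdict? The E-alkene path is favoured over the Z-alkene path, of the paths computed.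

What, then, sets the two transition states apart? Start with the breaking bonds and the atoms that carry them: the two paths are about the same in the share of its change in bond order that C7-C9 has made, the share of its change in bond order that C8-O6 has made, the charge on C7, the charge on C8, the charge on O6 and the charge on C9, all at the transition state. Where do the saddle points stand between reactant and products? Computed for both, the transition state is central in both paths.

Now turn to the far end of each arrow, the diene and carbon dioxide as separate molecules. What do the two reactions come to? The calculation has a reaction energy on the Z-alkene path of 7.1 kcal/mol in electronic energy between the separate, relaxed molecules of the two sides at ωB97M-V/def2-TZVP//B3LYP-D3(BJ)/def2-SVP in the gas phase. Next comes a reaction energy on the E-alkene path of 4.7 kcal/mol in electronic energy between the separate, relaxed molecules of the two sides at ωB97M-V/def2-TZVP//B3LYP-D3(BJ)/def2-SVP in the gas phase. Side by side, the reaction energy in electronic energy between the separate, relaxed molecules of the two sides at ωB97M-V/def2-TZVP//B3LYP-D3(BJ)/def2-SVP in the gas phase on the E-alkene path, 4.7 kcal/mol, is lower than that on the Z-alkene path, 7.1 kcal/mol.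

One more look at the barriers, and you can judge for yourself how far the gap hangs on the method: the barrier in electronic energy above the reactant at its lowest located minimum at B3LYP-D3(BJ)/def2-SVP in the gas phase on the E-alkene path, 33.1 kcal/mol, is lower than that on the Z-alkene path, 40.9 kcal/mol.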